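`C[C:6](C)=[N+:4](C(F)F)[B-:9](F)(F)[CH2:3][CH:8]=[CH2:7]>>C[C:6](C)([CH2:7][CH:8]=[CH2:3])[N:4](C(F)F)[B:9](F)F`

`C[C:6](C)=[N+:4](C1CC1)[B-:9](F)(F)[CH2:3][CH:8]=[CH2:7]>>C[C:6](C)([CH2:7][CH:8]=[CH2:3])[N:4](C1CC1)[B:9](F)F`

As drawn, from left to right, either reaction is a transfer of the allyl group from boron to the imine carbon within the adduct of an allylborane with an imine, over a ring of six, giving an aminoborane.

The single change between the two structures stands on N4: the difluoromethyl member carries a difluoromethyl group there, the cyclopropyl member a cyclopropyl group. In each reactant N4 is the imine nitrogen, with a positive formal charge and a double bond to C6, and C6 bears two methyl groups. N4 is also bonded to B9, which has a negative formal charge and holds two fluorine atoms and an allyl group. That allyl group is attached through its methylene carbon C3; C8 joins C3 to the terminal carbon C7, with a double bond between C8 and C7. In both members C7-C6 forms and C3-B9 breaks. C7-C8 drops to a single bond, C8-C3 rises to a double bond, and N4-C6 drops to a single bond. N4, the atom bearing the changed group, is an end of neither the forming nor the breaking bond; it stands next to C6 on one side and next to B9 on the other. The products are neutral aminoboranes: N4 is bonded to B9, to its own group and to C6, and C6 now carries the two methyl groups and an allyl chain ending in C3.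

At 1.0 kcal/mol or less a gap counts as too close to call; the barriers are given at B3LYP-D3(BJ)/def2-SVP, in the gas phase, all of them; each structure is optimised at B3LYP-D3(BJ)/def2-SVP, and the harmonic frequencies are computed on it at the same level; both members' barriers are counted from the reactant at its lowest located minimum; for the free energies every molecule counts as an ideal gas at 1 atm and 298.15 K.

The difluoromethyl member's barrier stands at 5.8 kcal/mol and the cyclopropyl member's at 10.0 kcal/mol in electronic energy; between the two lies a gap of 4.2 kcal/mol, the difluoromethyl member being the lower.

In free energy, the difluoromethyl member has a barrier of 9.3 kcal/mol and the cyclopropyl member one of 13.0 kcal/mol; the gap is 3.7 kcal/mol, and the lower barrier is the difluoromethyl member's.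

Between electronic energy and free energy the two barriers move by +3.5 kcal/mol (the difluoromethyl member) and +3.0 kcal/mol (the cyclopropyl member): the gap (the cyclopropyl member's barrier less the difluoromethyl member's) goes from +4.2 kcal/mol to +3.7 kcal/mol and so moves by 0.5 kcal/mol.

With 101 pairs of 97 reactions of this class counted, by size, the median move is 1.6 kcal/mol for a barrier and 0.3 kcal/mol for a gap, and eight gaps of ten move by 0.7 kcal/mol or less; among the 71 pairs with a called gap in electronic energy the order is the same in free energy for 64, the other way round for none and too close to call for 7; this pair is among those counted.

With a further pair of the class in view, the gap in electronic energy stands for the gap in free energy, give or take 0.7 kcal/mol in eight cases of ten; the barriers themselves move at least twice as far: 1.6 kcal/mol in the median against 0.3 kcal/mol; how true the harmonic treatment is lies outside these numbers.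

Worked on this pair: a move of 0.5 kcal/mol, within the allowance of 0.7 kcal/mol; the difluoromethyl member has the lower barrier in electronic energy and in free energy alike: the order holds.

How often such an estimate holds was counted on some computed cases of the class; for further cases it may hold less often.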